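Two bonds have to be made in `N#Cc1ccc(/[CH:6]=[N+:2]2/CCC(=O)[N-:1]2)cc1.[CH2:9]=[O:5]>>N#Cc1ccc([C@H:6]2[N:2]3CCC(=O)[N:1]3[CH2:9][O:5]2)cc1`: C6-O5 and N1-C9. C6-N2 drops to a single bond, and O5-C9 drops to a single bond. Before the step, N2 carries the formal plus charge, N1 the formal minus charge, and C6 the aryl ring with its cyano group, while `[CH2:9]=[O:5]` brings C9 and O5. The product `N#Cc1ccc([C@@H]2OCN3C(=O)CCN23)cc1` has no formal charges and holds two five-membered rings that share a nitrogen-nitrogen bond. The step drawn here, read from left to right, is a 1,3-dipolar cycloaddition of an azomethine imine to a carbonyl group.

As a synthetic chemist I want one number for the climb to the saddle point. How high is it? What happens to that number when I change the kind of energy I quote, and what happens when I change the level or bring in a solvent?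

To set the ground, the level is ωB97M-V/def2-TZVP//B3LYP-D3(BJ)/def2-SVP in the gas phase, the energies are given in electronic energy and a barrier is counted from the separated molecules, unless something else is named. Starting from the bare figure, the calculation finds a barrier that comes to 3.8 kcal/mol in electronic energy above the separated molecules at ωB97M-V/def2-TZVP//B3LYP-D3(BJ)/def2-SVP in the gas phase. Count the zero-point energy and the step has a barrier that comes to 6.7 kcal/mol in electronic energy with zero-point energy above the separated molecules at ωB97M-V/def2-TZVP//B3LYP-D3(BJ)/def2-SVP in the gas phase. Enthalpy brings a barrier that comes to 5.4 kcal/mol in enthalpy above the separated molecules at ωB97M-V/def2-TZVP//B3LYP-D3(BJ)/def2-SVP in the gas phase. In free energy the step shows a barrier that comes to 20.1 kcal/mol in free energy (harmonic, 1 atm) above the separated molecules at ωB97M-V/def2-TZVP//B3LYP-D3(BJ)/def2-SVP in the gas phase.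

The treatment of low modes after Grimme gives each vibration an entropy between that of a harmonic oscillator and that of a free rotor, closer to the rotor the softer the vibration, while zero-point energy and enthalpy stay harmonic. That treatment brings a barrier that comes to 19.4 kcal/mol in free energy (low modes after Grimme, 1 atm) above the separated molecules at ωB97M-V/def2-TZVP//B3LYP-D3(BJ)/def2-SVP in the gas phase. The choice of standard state is the remaining switch, and the harmonic treatment then shows a barrier that comes to 18.2 kcal/mol in free energy (harmonic, 1 M) above the separated molecules at ωB97M-V/def2-TZVP//B3LYP-D3(BJ)/def2-SVP in the gas phase. With the low modes handled as above, the same standard state brings a barrier that comes to 17.5 kcal/mol in free energy (low modes after Grimme, 1 M) above the separated molecules at ωB97M-V/def2-TZVP//B3LYP-D3(BJ)/def2-SVP in the gas phase.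

Now the same geometries at other levels. Side by side, the barrier in electronic energy above the separated molecules in the gas phase, always with the saddle point and the minima on both sides as optimised at B3LYP-D3(BJ)/def2-SVP, comes to 4.1 kcal/mol at B3LYP-D3(BJ)/def2-SVP, 6.0 kcal/mol at M06-2X/def2-TZVP, 5.4 kcal/mol at ωB97X-D/6-311+G(d,p), 7.2 kcal/mol at ωB97X-D/def2-TZVP and 3.8 kcal/mol at ωB97M-V/def2-TZVP. Taking them one at a time, going from B3LYP-D3(BJ)/def2-SVP to M06-2X/def2-TZVP//B3LYP-D3(BJ)/def2-SVP, in electronic energy in the gas phase, raises the barrier, counted from the separated molecules, by 1.9 kcal/mol. Next, going from B3LYP-D3(BJ)/def2-SVP to ωB97X-D/6-311+G(d,p)//B3LYP-D3(BJ)/def2-SVP, in electronic energy in the gas phase, raises the barrier, counted from the separated molecules, by 1.3 kcal/mol. Then, going from B3LYP-D3(BJ)/def2-SVP to ωB97X-D/def2-TZVP//B3LYP-D3(BJ)/def2-SVP, in electronic energy in the gas phase, raises the barrier, counted from the separated molecules, by 3.1 kcal/mol.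

Continuum solvent comes in at the end. Going from the gas phase to a conductor-like polarizable continuum model of acetonitrile at B3LYP-D3(BJ)/def2-SVP, in electronic energy, raises the barrier, counted from the separated molecules, by 4.2 kcal/mol. In the same way, going from the gas phase to the SMD (solvation model based on density) continuum model of acetonitrile at B3LYP-D3(BJ)/def2-SVP, in electronic energy, raises the barrier, counted from the separated molecules, by 3.0 kcal/mol. Turning to the other solvent, going from the gas phase to a conductor-like polarizable continuum model of toluene at B3LYP-D3(BJ)/def2-SVP, in electronic energy, raises the barrier, counted from the separated molecules, by 2.1 kcal/mol, and going from the gas phase to the SMD (solvation model based on density) continuum model of toluene at B3LYP-D3(BJ)/def2-SVP, in electronic energy, raises the barrier, counted from the separated molecules, by 1.2 kcal/mol.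

Where does the step lead? The step shows a -12.7 kcal/mol reaction energy in electronic energy between the minima at the two ends of the path at B3LYP-D3(BJ)/def2-SVP in the gas phase. The path closes with a -21.3 kcal/mol reaction energy in electronic energy between the minima at the two ends of the path at ωB97M-V/def2-TZVP//B3LYP-D3(BJ)/def2-SVP in the gas phase.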